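`CC/[CH:9]=[CH:6]/[CH:5]=[CH2:7].N#C[C:3]#[CH:2]>>CC[C@H:9]1[CH:6]=[CH:5][CH2:7][C:3](C#N)=[CH:2]1`

`O=S(=O)(c1ccccc1)/[CH:9]=[CH:6]/[CH:5]=[CH2:7].N#C[C:3]#[CH:2]>>N#C[C:3]1=[CH:2][C@@H:9](S(=O)(=O)c2ccccc2)[CH:6]=[CH:5][CH2:7]1`

Read from left to right, both reactions drawn here are of one class: each is a Diels-Alder reaction with an alkyne as the dienophile.

The ethyl member and the phenylsulfonyl member share one partner, a small terminal alkyne with a cyano group, and they share a four-carbon diene unit. In the alkyne, C3 carries the cyano group, C2 carries a hydrogen, and C3-C2 is the triple bond. The diene chain runs C7, C5, C6, C9: C7 is a methylene end, C7-C5 and C6-C9 are double bonds, and C5-C6 is the single bond between them. Two bonds form, C7-C3 and C9-C2, and none breaks. C7-C5 drops to a single bond, C6-C9 drops to a single bond, C5-C6 rises to a double bond, and C3-C2 ends as a double bond.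

The one group that is changed sits on C9, the far end of the diene chain from C7 and an atom that takes on a new bond, the one to C2. In the ethyl member it is a two-carbon chain. In the phenylsulfonyl member it is a sulfur bearing two oxygens and a phenyl ring, with the sulfur joined to C9. Each product is a ring of six carbons with double bonds at C5-C6 and C3-C2. C7 is a ring methylene, the cyano group stays on C3, and C9 is a drawn stereocentre holding a hydrogen and the changed group.

At 1.0 kcal/mol or less a gap counts as too close to call; the numbers compared are barriers at B3LYP-D3(BJ)/def2-SVP in the gas phase; a barrier means, for both members, the height above the separated molecules; the geometries come from B3LYP-D3(BJ)/def2-SVP for both kinds of energy, the harmonic frequencies from the same level; to get the zero-point-corrected energy, the harmonic vibrations' zero-point energy is added to the electronic energy.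

The barriers in electronic energy are 13.4 kcal/mol for the ethyl member and 10.8 kcal/mol for the phenylsulfonyl member: the phenylsulfonyl member has the lower barrier, by 2.6 kcal/mol.

The ethyl member's barrier stands at 14.5 kcal/mol and the phenylsulfonyl member's at 11.9 kcal/mol in the zero-point-corrected energy; between the two lies a gap of 2.6 kcal/mol, the phenylsulfonyl member being the lower.

With the change of the kind of energy the ethyl member's barrier moves by +1.1 kcal/mol and the phenylsulfonyl member's by +1.1 kcal/mol; the gap, the phenylsulfonyl member's barrier less the ethyl member's, stays at -2.6 kcal/mol: unchanged to the tenth.

Taking the counted pairs of the class together, 215 pairs of 239 reactions, the same change of the kind of energy moves a barrier by 1.1 kcal/mol in the median and a pair's gap by 0.1 kcal/mol, sizes without sign; eight of ten gaps move by 0.2 kcal/mol or less; taken over the 138 pairs whose gap is called in electronic energy: the same order in the zero-point-corrected energy in 134, the other order in none, too close to call in 4; this pair is among those counted.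

For a further pair of this class, the gap in the zero-point-corrected energy is usually found within 0.2 kcal/mol of the gap in electronic energy; a barrier by itself moves by 1.1 kcal/mol in the median, at least twice as far as a gap (0.1 kcal/mol); the 0.2 kcal/mol comes from the spread of the gaps' moves and says nothing of the error of the harmonic treatment.

Here the gap moves by 0.0 kcal/mol, which is within the allowance of 0.2 kcal/mol; the pair's order holds: the phenylsulfonyl member has the lower barrier in electronic energy and in the zero-point-corrected energy.

How often such an estimate holds was counted on some computed cases of the class; for further cases it may hold less often.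

B3LYP-D3(BJ)/def2-SVP puts the electronic barriers too low: on the same geometries ωB97M-V/def2-TZVP gives 19.0 kcal/mol for the ethyl member and 18.1 kcal/mol for the phenylsulfonyl member. By those values the two barriers are too close to rank. With zero-point energy, by the same corrections as above, they become 20.1 kcal/mol for the ethyl member and 19.2 kcal/mol for the phenylsulfonyl member, so there the two barriers are too close to rank.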